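Begin at the reactant end of the path, before any bond has started to change. Here is the step as drawn, with labels on the reacting atoms: `CCC(C)(C)[c:7]1[n:5][s:1][c:2](=O)[o:3]1>>CCC(C)(C)[C:7]#[N+:5][S-:1].O=[C:2]=[O:3]`. The step drawn here, read from left to right, is a loss of carbon dioxide from a 1,3,4-oxathiazol-2-one to a nitrile sulfide.

What do you have on the left? One neutral molecule, built around a five-membered ring. Walk round that ring and you meet S1, C2, O3, C7 and N5, and then you are back at S1. Sulfur S1 is bonded to N5 on one side and to C2 on the other. Oxygen O3 bridges C2 and C7. Now, what sits on these atoms? C2 carries an oxygen outside the ring, so C2 is a carbonyl carbon. C7 carries the one alkyl group of the molecule, joined through a quaternary carbon, and that carbon bears two methyl groups and an ethyl group. S1, O3 and N5 carry no substituent at all.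

And on the right? Two molecules. One is carbon dioxide, and its atoms are C2, O3 and the carbonyl oxygen you have just met. The other is the nitrile sulfide, an open chain running from the alkyl group through C7 and N5 to S1. N5 is drawn there with a formal positive charge, and S1, at the end of the chain, with a formal negative charge.

Which bonds have to change? Go through the two sides atom by atom. C7-O3 breaks. S1-C2 breaks. These are the two bonds lost, and no new bond forms between atoms that were apart on the left. Two further bonds change their order: C7-N5 is a ring bond on the left and is drawn as a triple bond on the right, and C2-O3 is a ring bond on the left and is drawn as a double bond in carbon dioxide. The alkyl group on C7 and the carbonyl oxygen on C2 stay on their atoms throughout. Cut C7-O3 and S1-C2, and the ring comes apart into two fragments: one of two atoms, C2 and O3, and one of three atoms, C7, N5 and S1.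

How far a bond has come means the share that it has made of its change in Wiberg bond order between the path's two ends; energies are electronic, at B3LYP-D3(BJ)/def2-SVP, in the gas phase, counted from the minimum at the reactant end of the path. 31.7 kcal/mol is the barrier, +9.6 kcal/mol the reaction energy. At the saddle point C7-O3 measures 2.07 Å (bond order 0.25) and S1-C2 measures 2.17 Å (bond order 0.54). At the saddle point the two breaking bonds have come 62% of their way on the mean; its class, 201 steps computed alike, has a median of 62%, with eight of ten from 61% to 63%: this step lies at that median. Cut in two at their median reaction energy, +8.4 kcal/mol, these steps stand so: the less uphill half has its saddle points at a median of 62%, the other half at 62%: within a point of each other: in this class the two halves do not part; this step is of the more uphill half. Its class beside two others computed alike, in the order of their median reaction energies; each gives that median and the median of how far the bonds have come at the saddle points: a [2+2] cycloaddition of a ketene with an alkyne to a cyclobutenone, 39 steps: -40.0 kcal/mol, 42%; a [2+2] cycloaddition of two ketenes to a cyclobutane-1,3-dione, 68 steps: -27.8 kcal/mol, 39%; this step's class, 201 steps: +8.4 kcal/mol, 62%. Over the steps of this step's class the bond in C7-O3's place is the further along at the saddle point in 100 of every 100, the one in S1-C2's place in 0; in 0 the two are level or no call can be made; in this step C7-O3 is the further along. A next step of this step's class has one point to allow for around the class's median: eight of ten or more of its steps keep within that.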